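The forecaster thought first of charge on seeing `c1cnc(N[C@H]2CC[C@H](CCN3CCN(c4ccc[n:5]c4)CC3)CC2)nc1.Fc1ccc([CH2:7][Br:6])cc1>>Fc1ccc([CH2:7][n+:5]2cccc(N3CCN(CC[C@H]4CC[C@H](Nc5ncccn5)CC4)CC3)c2)cc1.[Br-:6]`.

As drawn, from left to right, this step is a displacement of halide from an alkyl halide by the ring nitrogen of a pyridine-type heteroarene.

N5 sits in a six-membered ring that bears a piperazine. A two-carbon chain links that piperazine to a cyclohexane ring, and the cyclohexane carries an amino group joined to a pyrimidine. In the fluorobenzyl bromide, C7 is the methylene carbon between the fluorinated ring and Br6. N5-C7 forms and C7-Br6 breaks. In the product N5 carries the positive charge and Br6 stands apart as bromide.

Two neutral partners would have to give a cation and an anion, and the forecaster expected that to cost energy with nothing around them to carry the charges. The forecaster reasoned that the benzylic carbon would help by conjugating with its ring. Bromide was thought to be a good leaving group. The para fluorine should count for little, since its donation and withdrawal were expected to cancel. The piperazine nitrogen should make N5 slightly more nucleophilic, though the forecaster thought its place on the ring would limit that. The forecaster assumed that the large substrate would help to carry the charge separation and that N5 would be easy to reach. The forecaster concluded that these features would lower the barrier against a simple pyridine and methyl halide pair.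

For the transition state the forecaster pictured both partners at some distance from C7. The forecaster expected C7-Br6 to be strongly stretched, and it expected N5-C7 to stay longer than the finished bond.

Structures and energies are those of the neural network potential OrbMol v2, which imitates ωB97M-V/def2-TZVPD; only one starting conformer was followed.

Unless the sentence names something else, read every energy as electronic energy from OrbMol v2 in the gas phase and every barrier as measured from the complex of the two partners.

Then the height of the step: the calculation arrives at a barrier that comes to 25.4 kcal/mol.

The blind forecast of 19.0 kcal/mol for the barrier was 6.4 kcal/mol too low.

The saddle point comes next. The charges are GFN2-xTB charges and the bond orders are of Wiberg's kind from GFN2-xTB, on the potential's geometries. The calculation reports N5-C7 with a bond order of 0.35 at the transition state and C7-Br6 with a bond order of 0.44.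

On the bromine side the computed structures have C7-Br6 at 1.97 Å at the reactant end of the path and C7-Br6 at 2.59 Å at the transition state.

The forecast of 2.50 Å for C7-Br6 was 0.09 Å too short, which counts as a hit.

On the nitrogen side the optimised structures give N5-C7 at 1.48 Å at the product end of the path and N5-C7 at 1.98 Å at the transition state.

The forecast of 2.05 Å for N5-C7 was 0.07 Å too long, which counts as a hit.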